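`COC(=O)[C:5](C#N)=[N+:9]=[N-:6].Br[C:2]#[CH:4]`

The ring to keep in mind is the one the five reacting atoms make at the saddle point, C5, N9, N6, C4 and C2, and the reaction as drawn is `COC(=O)[C:5](C#N)=[N+:9]=[N-:6].Br[C:2]#[CH:4]>>COC(=O)[C@@:5]1(C#N)[N:9]=[N:6][CH:4]=[C:2]1Br`. Start on the left. In `COC(=O)[C:5](C#N)=[N+:9]=[N-:6]` the carbon C5 carries the ester group and the cyano group and is doubly bonded to N9, which is doubly bonded to the terminal nitrogen N6. N9 has the formal plus charge and N6 the formal minus charge. In `[CH:4]#[C:2]Br` the triple bond runs between C2, which carries the bromine, and C4, which carries the hydrogen.

Now the right side. `COC(=O)[C@@:5]1(C#N)[N:9]=[N:6][CH:4]=[C:2]1Br` has a five-membered ring, and reading round it gives C5, N9, N6, C4, C2 and back to C5. Which end of the alkyne goes where? The carbon with the bromine, C2, ends up on C5, and the carbon with the hydrogen, C4, ends up on the terminal nitrogen N6. So C5-C2 and N6-C4 are the two new bonds, and both form in the same step. C5-N9 drops to a single bond, and C2-C4 drops to a double bond. N9-N6 is a double bond in both drawings. The formal charges on N9 and N6 are gone in the product.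

Count the neighbours of C5: three on the left, four on the right, namely the ester carbon, the cyano carbon, N9 and C2. All four differ, so C5 is a stereocentre in the product. The ester and cyano groups stay on C5, outside the ring, and C2 keeps its bromine.

How high is this step?

Each number in a solvent rests on single points at the gas-phase geometries, in electronic energy at B3LYP-D3(BJ)/def2-SVP, and is set against the gas phase; the barrier is counted from the complex of the two partners; up to 0.5 kcal/mol counts as about the same. The calculation finds a barrier of 22.9 kcal/mol in the gas phase for this ring closure. With the conductor-like model, acetonitrile raises the barrier by 0.9 kcal/mol; toluene raises it by 0.5 kcal/mol: the second counts as about the same as in the gas phase. With SMD, acetonitrile raises the barrier by 0.1 kcal/mol; toluene lowers it by 0.2 kcal/mol: both count as about the same as in the gas phase. Between the conductor-like model and SMD the barrier differs most for acetonitrile: by 0.8 kcal/mol, SMD's being the lower. Charges are IAO charges. The labelled atoms are C5, the carbon with the ester and cyano groups, N9 and N6, the diazo nitrogens, and C2 and C4, the alkyne carbons; at them C5-C2 and N6-C4 form, C5-N9 drops to a single bond and C2-C4 drops to a double bond. Signs aside, the labelled atoms bear 0.22 e less charge at the transition state than at the reactant end of the path. Take 100 steps computed alike whose labelled atoms bear over 0.10 e less charge, signs aside, at the transition state: acetonitrile in the conductor-like model lowers the barrier in 31 of them, leaves it about the same in 36 and raises it in 33; this step is among the 33 with the higher barrier; in SMD acetonitrile leaves this step's barrier about the same.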